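Start by reading which groups sit where in this step: `COc1cccc(/[CH:5]=[CH:8]/[CH2:3][B:1](Cl)Cl)c1>>COc1cccc([C@@H:5]([CH:8]=[CH2:3])[B:1](Cl)Cl)c1`. On the left, you see B1 carrying two chlorine atoms and sitting on the methylene carbon C3. C3 is joined to C8, and C8 is double-bonded to C5, which bears the benzene ring with its methoxy group in the meta position. On the right, B1 sits on C5, next to that ring, and C3 has become the terminal carbon of a vinyl group. Both chlorines stay on B1 on either side of the arrow, and the ring stays on C5. So what has to change? B1-C5 forms and B1-C3 breaks. As drawn, C3-C8 rises to a double bond and C8-C5 drops to a single bond.

As drawn, from left to right, this step is a 1,3-borotropic shift of an allylboron compound.

What would you predict from the structures alone? The forecaster pictured B1 bridging C3 and C5 at once through its empty orbital. The forecaster assumed no intermediate, and it expected a single transition state with the two bond changes running in step. The forecaster reasoned that the conjugation of the aryl ring with C5-C8 would be lost, so the step should run uphill. An uphill shift should push the transition state toward the product side, but the forecaster judged the bridged geometry symmetric enough to call it central. For the barrier, the forecaster judged that the bridge should cost energy, that the lost conjugation would add to the climb, and that the chlorines would temper the acceptor power of boron. From these three costs the forecaster inferred a figure for the barrier.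

Now let's walk the path. What follows is electronic energy at B3LYP-D3(BJ)/def2-SVP in the gas phase, with each barrier counted from the minimum at the reactant end of the path, wherever nothing else is named. By bond order is meant the Wiberg bond order in the IAO basis.

Keep your eye on B1 and its two carbons, C5 and C3. 25% of the way along the stretch of the path in which the bonds change, the electronic energy at B3LYP-D3(BJ)/def2-SVP in the gas phase lies 14.1 kcal/mol above the minimum at the reactant end of the path; B1-C5 measures 2.31 Å (bond order 0.20), B1-C3 measures 1.59 Å (0.90). Where does the transition state lie? The transition state comes at 58% of the stretch of the path in which the bonds change. The blind forecast that the transition state would be central holds: the two forming and breaking bonds have made 57% of their change in bond order at the transition state, on average: by that measure (under 40% early, over 60% late) it is central; where it lies on the way, in per cent of the stretch, is another measure.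

Now read B1-C5 and B1-C3 at that saddle point. 58% of the way along the stretch of the path in which the bonds change, the electronic energy at B3LYP-D3(BJ)/def2-SVP in the gas phase lies 25.6 kcal/mol above the minimum at the reactant end of the path; B1-C5 measures 1.75 Å (bond order 0.64), B1-C3 measures 1.91 Å (0.51). At 58% of that stretch the path is not yet at its end: the energy there lies 19.8 kcal/mol above the minimum at the product end of the path. The step carries a reaction energy of 5.8 kcal/mol in electronic energy between the minima at the two ends of the path at B3LYP-D3(BJ)/def2-SVP in the gas phase. B1-C5 is further along than B1-C3 at the transition state. On the timing of these two bonds, the blind forecast that the two bonds would change together along the path has the numbers leaning against it: they put B1-C5 ahead, though not by enough on every measure for a firm call. The forecast that the path would run in one stage holds: along the path the bonds change in one stage.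

How high is the climb, then? In the calculation, a barrier that comes to 22.0 kcal/mol in electronic energy above the minimum at the reactant end of the path at ωB97M-V/def2-TZVP//B3LYP-D3(BJ)/def2-SVP in the gas phase stands beside a barrier that comes to 25.6 kcal/mol in electronic energy above the minimum at the reactant end of the path at B3LYP-D3(BJ)/def2-SVP in the gas phase. The blind forecast of 20.0 kcal/mol for the barrier in electronic energy above the minimum at the reactant end of the path at B3LYP-D3(BJ)/def2-SVP in the gas phase lies 5.6 kcal/mol under the calculated value.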